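Which bonds have to be made and broken in `COC[C:4]#[N+:1][N-:3][C:8]1=[C:2]([CH3:6])CCCC1>>COC/[CH:4]=[N:1]/[N:3]=[C:8]1/CCCC[C:2]1=[CH2:6]`, and what stands on each side of this step? The bond H6-C4 has to be made and the bond H6-C6 has to be broken. The step drawn here, read from left to right, is a [1,6] shift of hydrogen from a methyl group, cis to the dipole on the far carbon of the vinyl group, to the nitrile carbon of an N-vinyl nitrile imine, giving an azine. This shift is one of two rival steps of this nitrile imine, and this calculation does not show it to beat the other, ring closure to a 4H-pyrazole. The reactant, `COC[C:4]#[N+:1][N-:3][C:8]1=[C:2]([CH3:6])CCCC1`, is a nitrile imine. Its chain runs from C4 through N1 to N3, with a triple bond between C4 and N1, a formal positive charge on N1 and a formal negative charge on N3. C4 carries a methoxymethyl group and no hydrogen. N3 is bonded to C8, a carbon of a six-membered ring in which C8 and C2 are joined by a double bond. C2 bears the methyl carbon C6, which holds H6 and two further hydrogens. The atoms between the two ends of the shift are C2, C8, N3 and N1. The product, `[CH2:6]=[C:2]1CCCC/[C:8]1=[N:3]/[N:1]=[CH:4]/COC`, is an azine, and it carries no formal charge. C4 now bears the former H6 beside the methoxymethyl group, and C4-N1 is a double bond. C6 is a methylene end with two hydrogens, and C6-C2 rises to a double bond. C8-N3 rises to a double bond. C2-C8 drops to a single bond. Reaction energies are differences between the reactant and the product, each at its lowest located minimum; the comparison is of electronic energies in the gas phase; the geometries come from B3LYP-D3(BJ)/def2-SVP and stay the same at both levels. This step's reaction energy reads -16.3 kcal/mol at B3LYP-D3(BJ)/def2-SVP and -23.5 kcal/mol at ωB97M-V/def2-TZVP, a shift of -7.2 kcal/mol. For this class (99 counted steps), the shift has a median of -7.2 kcal/mol, eight of ten from -8.6 kcal/mol to -5.9 kcal/mol; this step, one of those counted, lies inside that span. As to a further step of the class, the estimate of the reaction energy at ωB97M-V/def2-TZVP is the value at B3LYP-D3(BJ)/def2-SVP less 7.2 kcal/mol, allowing 1.4 kcal/mol (how far that span reaches from its median); that margin is on the change of level alone. Worked on this step, -16.3 kcal/mol less 7.2 kcal/mol makes -23.5 kcal/mol: the value at ωB97M-V/def2-TZVP, to the tenth; without the median shift the two values lie 7.2 kcal/mol apart.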